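`CC(C)[C:7]1=[C:1](C(F)(F)F)[CH2:4][S:2](=O)(=O)[CH2:9]1`

The sulfur S2, bearing two oxygens, is bonded to two methylene carbons, C4 and C9, in the reaction `CC(C)[C:7]1=[C:1](C(F)(F)F)[CH2:4][S:2](=O)(=O)[CH2:9]1>>CC(C)[C:7]([C:1](C(F)(F)F)=[CH2:4])=[CH2:9].O=[S:2]=O`. As drawn, from left to right, this step is a cheletropic loss of sulfur dioxide from a 3-sulfolene to a diene.

What is the reactant? It is a five-membered ring of C7, C1, C4, S2 and C9, with a double bond between C7 and C1. C1 carries the trifluoromethyl group and is bonded to C4. C7 carries the isopropyl group and is bonded to C9. Each substituted ring carbon therefore stands next to one of the methylene carbons on sulfur.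

What are the products? One is sulfur dioxide, in which S2 has no bond to carbon. The other is an open-chain diene whose four-carbon backbone runs C4, C1, C7, C9, with C4 and C9 as its two methylene ends.

Which bonds change? C4-S2 breaks, and C9-S2 breaks. C4-C1 rises to a double bond, C7-C9 rises to a double bond, and C1-C7 drops to a single bond.

Barriers are told in electronic energy, at B3LYP-D3(BJ)/def2-SVP; every barrier is taken from the reactant at its lowest located minimum; the structures are the gas-phase ones throughout, and a solvent model is laid on them in single-point calculations. This step's barrier is 20.7 kcal/mol in the gas phase and 21.8 kcal/mol in a conductor-like polarizable continuum model of toluene; the shift with the change of medium is +1.1 kcal/mol. Taking the 494 counted steps of the class together, a median shift of +0.7 kcal/mol is found, and a span of +0.1 kcal/mol to +1.2 kcal/mol for eight of ten; this step, itself counted, lies within that span. As for a further step of this class, add 0.7 kcal/mol to the value in the gas phase, and the result estimates that step's barrier in the conductor-like model of toluene; the margin on that is 0.6 kcal/mol (so far does the span reach from its median); the margin is on the shift alone, not on how true the continuum model is; with 0.6 kcal/mol of margin on 0.7 kcal/mol, eight cases of ten share the sign of the shift, while its size runs from +0.1 kcal/mol to +1.2 kcal/mol. For the step at hand, 20.7 kcal/mol plus 0.7 kcal/mol gives 21.4 kcal/mol; the calculation in the conductor-like model of toluene gives 21.8 kcal/mol, a distance of 0.4 kcal/mol, inside the margin; with nothing added the gap would be 1.1 kcal/mol. On the same geometries the more reliable ωB97M-V/def2-TZVP gives this step a gas-phase barrier of 35.4 kcal/mol.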